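Take the bonds on the board, `c12ccc(C)cc2c2c3c(c4c(O)c[c:8]c(c4c2[nH]1)OC[CH:2]=[CH2:6])C(NC3=O)=O>>N1C(c2c(C1=O)c1c(O)c[c:8]3c(c1c1c2c2c([nH]1)ccc(C)c2)OC[CH:2][CH2:6]3)=O`: C6-C8 forms, and no bond breaks as we have drawn it. C6-C2 drops to a single bond. What sits around these atoms? C8 is a ring carbon with an open valence and no hydrogen, and its neighbour in the ring carries the oxygen that bears the allyl group. That oxygen is joined through a methylene group to C2, and C6 is the terminal methylene carbon of the allyl group. The other ring neighbour of C8 bears a hydrogen, and the hydroxy group stands on the next ring atom. In the product the open valence stands on C2, and C6 is bonded to C8. In kind, the step is a closure of a six-membered ring by an aryl radical on an allyl group.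

How far apart are C6 and C8 at the saddle? And how much has C6-C2 stretched there, measured against the double bond we begin with? The double bond gives us C6-C2 at 1.32 Å in the path's first minimum. The calculation places C6-C8 at 2.30 Å in the transition state, with C6-C2 of length 1.35 Å at the saddle. The new ring then shows C6-C8 of length 1.51 Å at the end of the path and C6-C2 at 1.48 Å at the product end of the path.

How large is the barrier, and where does the step come out? For the energies, the scale is gas-phase free energy (Grimme's treatment of low modes, at 298 K and 1 atm), from the minimum on the reactant side. The geometries and energies were taken from a neural network potential, OrbMol v2. This step has a barrier of 8.5 kcal/mol. For its balance we find a reaction energy that comes to -36.4 kcal/mol from start to end of the path. A single initial conformer underlies the barrier. The potential mimics ωB97M-V/def2-TZVPD.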